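Begin with the bonds, and keep your eye on them as you read the step: `[RhH2+:1]<-1<-2(<-[CH2:3]=[CH:4]2[C@H](CC(c2ccc(O)cc2)=[O:8])c2cccc(OC)c2)(<-[OH:6]C)<-[P:5](c2ccccc2)(c2ccccc2)CC[P:7]1(c1ccccc1)c1ccccc1>>[RhH+:1]<-1(<-[P:7](c2ccccc2)(CC[P:5]1(c1ccccc1)c1ccccc1)c1ccccc1)([C@@H:4]([CH3:3])[C@@H](c1cccc(OC)c1)CC(c1ccc(O)cc1)=[O:8])<-[OH:6]C`

C3-H1 forms, and Rh1-H1 and Rh1-C3 pass into an agostic contact. As drawn, the step is an insertion of an alkene into one rhodium-hydrogen bond of a cationic dihydride. The system is a cation with one charge, treated without a counterion. OrbMol v2 (a neural network potential) gave both energies and geometries.

How do you read the metal's surroundings? Arrows mark ligand atoms that lend electrons to the metal, and arrows from neighbouring carbons stand together for one side-on hold. And what sits on the metal? In the starting complex Rh1 holds bis(diphenylphosphino)ethane and methanol. P5 and P7 span a ring with Rh1, each phosphorus carrying its phenyl groups. Besides H1, Rh1 carries a second hydride with no label, and you will find it still there at the end. The alkene C3-C4 is the terminal unit of the organic partner. C4 is joined to a stereocentre that bears a methoxyphenyl ring and a methylene group, and that methylene leads on to a ketone, whose oxygen is O8 and whose aryl ring carries a hydroxyl group.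

Which atoms move? H1 travels from Rh1 to C3, and C3 becomes a methyl group while C4 stays on the metal as an alkyl carbon.

Now for what the drawing leaves open. Must the alkene turn before H1 can travel? The alkene starts lined up with the bond from Rh1 to H1, so no turn is in the barrier. What becomes of the new methyl group? At the end H1 and C3 are held by Rh1 in an agostic contact, which the drawing omits. Does the methanol reach the ketone? The contact H6···O8 stays at 1.7 Å throughout. How many ligand layouts were tried? One arrangement of the ligands was computed.

Follow the shape through the three points. Rh1-H1 reads 1.63 Å at the top, against 1.58 Å at the outset and 1.84 Å at the finish. Rh1-C3 stands at 2.25 Å at the top, against 2.29 Å at the outset and 2.32 Å at the finish. C4-C3 passes from 1.37 Å through 1.42 Å at the top to 1.49 Å. Rh1-C4 is 2.15 Å at the top and 2.07 Å at the finish. At the outset Rh1-P5 is 2.37 Å, at the top 2.32 Å, at the finish 2.24 Å, while Rh1-P7 goes from 2.26 Å through 2.32 Å at the top to 2.37 Å. And the new bond? At the finish C3-H1 is 1.19 Å. The saddle-point length of C3-H1 is left out, as the method fixes it less well.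

OrbMol v2 approximates ωB97M-V/def2-TZVPD; a small network trained at this level on similar steps corrected the electronic energies. Keep one caution in mind as you read the energies: the electronic energies include no zero-point energy, while a hydrogen moves in this step. Energies are gas-phase electronic energy, counted from the first minimum. The insertion asks of you a climb of 5.6 kcal/mol to the saddle point. A single starting conformer stands behind the barrier. Counted from the start, the final form is 1.7 kcal/mol higher. The final form then faces a return barrier of 3.9 kcal/mol.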